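`Fc1ccc([N:5]=[N+:4]=[N-:3])cc1.FC(F)(F)C[C:2]#[CH:8]`

Question: how high is the barrier of the step drawn below at each of four levels of theory, when the geometries stay those of one optimisation, and how far does each barrier lie from the one at the level of that optimisation?

Answer: N5 of the azide bears a phenyl ring with a fluorine para to it. N4 stands in the middle of the azide chain, with a formal positive charge as drawn, and N3 is its terminal nitrogen, with a formal negative charge. In the alkyne, C2 carries a methylene group that leads on to a trifluoromethyl group, whereas C8 carries a hydrogen. The step as drawn is `Fc1ccc([N:5]=[N+:4]=[N-:3])cc1.FC(F)(F)C[C:2]#[CH:8]>>Fc1ccc(-[n:5]2[n:4][n:3][cH:8][c:2]2CC(F)(F)F)cc1`. As drawn, from left to right, this step is a 1,3-dipolar cycloaddition of an azide to an alkyne. In the product, N5-C2 and N3-C8 are new bonds, and N5, N4, N3, C8 and C2 stand in a five-membered ring, with the fluorinated side chain on C2 and the hydrogen on C8.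

The saddle point of this step and the minima on both sides were optimised at B3LYP-D3(BJ)/def2-SVP, and every other level is a single point on those geometries. What barrier does each level give for this one saddle point? What reaction energy stands beside it? How far does each barrier lie from the one at the level of the geometry?

The level is B3LYP-D3(BJ)/def2-SVP in the gas phase, the energies are given in electronic energy and a barrier is counted from the separated molecules, unless something else is named. For the saddle point as optimised, the calculation gives a barrier that comes to 13.4 kcal/mol in electronic energy above the separated molecules at B3LYP-D3(BJ)/def2-SVP in the gas phase. The first single point yields a barrier that comes to 19.9 kcal/mol in electronic energy above the separated molecules at B3LYP/def2-SVP//B3LYP-D3(BJ)/def2-SVP in the gas phase. Next in line stands a barrier that comes to 16.2 kcal/mol in electronic energy above the separated molecules at PBE0-D3(BJ)/def2-TZVP//B3LYP-D3(BJ)/def2-SVP in the gas phase. The third single point yields a barrier that comes to 18.5 kcal/mol in electronic energy above the separated molecules at ωB97X-D/6-311+G(d,p)//B3LYP-D3(BJ)/def2-SVP in the gas phase.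

Now the reaction energies, from the separate azide and alkyne to the product. The level of the geometry yields a reaction energy of -72.4 kcal/mol in electronic energy between the separate, relaxed molecules of the two sides at B3LYP-D3(BJ)/def2-SVP in the gas phase. The first single point comes out with a reaction energy of -65.0 kcal/mol in electronic energy between the separate, relaxed molecules of the two sides at B3LYP/def2-SVP//B3LYP-D3(BJ)/def2-SVP in the gas phase. Next stands a reaction energy of -74.3 kcal/mol in electronic energy between the separate, relaxed molecules of the two sides at PBE0-D3(BJ)/def2-TZVP//B3LYP-D3(BJ)/def2-SVP in the gas phase. Last comes a reaction energy of -73.5 kcal/mol in electronic energy between the separate, relaxed molecules of the two sides at ωB97X-D/6-311+G(d,p)//B3LYP-D3(BJ)/def2-SVP in the gas phase.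

That leaves the shifts of the barrier, in the same order of levels. Set against B3LYP-D3(BJ)/def2-SVP, B3LYP/def2-SVP//B3LYP-D3(BJ)/def2-SVP raises the barrier, counted from the separated molecules, by 6.5 kcal/mol; both barriers are in electronic energy in the gas phase. For the second single point, set against B3LYP-D3(BJ)/def2-SVP, PBE0-D3(BJ)/def2-TZVP//B3LYP-D3(BJ)/def2-SVP raises the barrier, counted from the separated molecules, by 2.8 kcal/mol; both barriers are in electronic energy in the gas phase. For the third, set against B3LYP-D3(BJ)/def2-SVP, ωB97X-D/6-311+G(d,p)//B3LYP-D3(BJ)/def2-SVP raises the barrier, counted from the separated molecules, by 5.1 kcal/mol; both barriers are in electronic energy in the gas phase.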